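`[cH:4]1[cH:6][n:7][n:9][cH:1][n:5]1.C[C:11](C=O)=[CH2:8]>>C[C@@:11]1(C=O)[C@H:6]2[CH:4]=[N:5][C@H:1]([N:9]=[N:7]2)[CH2:8]1`

`[cH:4]1[cH:6][n:7][n:9][cH:1][n:5]1.CS[C:11](C)=[CH2:8]>>CS[C@:11]1(C)[C@H:6]2[CH:4]=[N:5][C@H:1]([N:9]=[N:7]2)[CH2:8]1`

The pair shown is made of two reactions of a single class: each time, from left to right as drawn, a Diels-Alder reaction of an azine with an alkene or allene.

Both the formyl member and the methylthio member have the same azine on the left-hand side, a six-membered ring running C4, C6, N7, N9, C1, N5 and back to C4. Beside it stands an alkene in which C11 is double-bonded to the methylene carbon C8 and carries a methyl group. Each right-hand side is a single bicyclic molecule made from these two molecules. Its bridgeheads are C6 and C1, joined through N7-N9, through C4-N5 and through C11-C8. In both members the right-hand side has two new bonds, C6-C11 and C1-C8, and no link between atoms of the left-hand side is gone. C11-C8 drops to a single bond, and so do the ring bonds C6-N7, N9-C1, C4-C6 and C1-N5. N7-N9 rises to a double bond, and C4-N5 rises to a double bond. The one group that is changed is the second substituent on C11: a formyl group in the formyl member, and a methylthio group, bound through its sulfur, in the methylthio member. On both sides of each reaction that group stands directly on C11, an atom whose bonds change.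

Reactants and products keep the structures optimised at B3LYP-D3(BJ)/def2-SVP, where their harmonic frequencies are computed as well; what is compared throughout is the reaction energy at B3LYP-D3(BJ)/def2-SVP in the gas phase; which member has the lower, that is the more negative, reaction energy is said only for differences above 1.0 kcal/mol; for both members the reaction energy is taken between the separate, relaxed molecules of the two sides, right-hand side less left-hand side; in the zero-point-corrected energy each molecule's electronic energy is raised by the zero-point energy of its harmonic vibrations.

The formyl member has a reaction energy of -9.6 kcal/mol in electronic energy, the methylthio member one of -11.2 kcal/mol: a difference of 1.6 kcal/mol, and the methylthio member lies lower.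

For the reaction energy in the zero-point-corrected energy the calculation returns -5.7 kcal/mol for the formyl member and -7.1 kcal/mol for the methylthio member: the methylthio member is lower in reaction energy by 1.4 kcal/mol.

On paper, the methylthio member's reaction forwards and the formyl member's backwards add up to an exchange, whose energy is the methylthio member's reaction energy less the formyl member's.

Between electronic energy and the zero-point-corrected energy the shifts in reaction energy are +3.9 kcal/mol for the formyl member, +4.1 kcal/mol for the methylthio member; the difference was -1.6 kcal/mol and becomes -1.4 kcal/mol: a change of 0.2 kcal/mol.

For 319 counted pairs from 277 reactions of the class, a pair's difference changes by a median of 0.3 kcal/mol, against 4.3 kcal/mol for a reaction energy alone, both as sizes; in eight pairs out of ten the change is 0.6 kcal/mol or less; of 233 pairs with a lower member in electronic energy, that member is still the lower in the zero-point-corrected energy in 214, the other one in none, and the call is too close in 19; this pair is one of the pairs counted for the class.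

For a pair of the class that was not counted, no correction is applied: the difference in electronic energy is taken over in the zero-point-corrected energy, and eight times out of ten that misses by 0.6 kcal/mol or less; in 214 of the 233 ranked pairs the lower member stays the same; single reaction energies are shifted at least twice as much, 4.3 kcal/mol against 0.3 kcal/mol in the median; whether the harmonic treatment is right in itself, these counts do not say.

Carried over unchanged, this pair's difference would be off by 0.2 kcal/mol, within the 0.6 kcal/mol allowed; and the methylthio member keeps the lower reaction energy from electronic energy to the zero-point-corrected energy.

How often such an estimate holds was counted on some computed cases of the class; for further cases it may hold less often.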